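How high is the barrier of the step `Fc1ccc([C:4]#[CH:6])cc1.C[B:5](C)[Cl:2]>>C[B:5](C)/[CH:6]=[C:4](/c1ccc(F)cc1)[Cl:2]`, and what does that figure depend on?

On the left, C4 and C6 are the two carbons of a terminal triple bond: C4 carries the fluorophenyl ring and C6 carries one hydrogen. B5 carries two methyl groups and Cl2. On the right, the dimethylboron group stands on C6, which keeps its hydrogen, and Cl2 stands on C4, which keeps its ring. Two bonds form, C6-B5 and C4-Cl2. One breaks, B5-Cl2. C6-C4 drops to a double bond.

The step drawn here, read from left to right, is a haloboration of an alkyne, boron and the halogen adding to one side over four centres.

Two questions stay open. How high does the saddle point of this step lie above the starting molecules? And how far does that height move when the kind of energy, the level of theory or the medium changes?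

An answer needs a convention: unless something else is named, an energy here is an electronic energy at ωB97M-V/def2-TZVP on geometries from B3LYP-D3(BJ)/def2-SVP in the gas phase and a barrier is counted from the separated molecules. On that convention the step has a barrier of 14.6 kcal/mol above the separated molecules, in electronic energy at ωB97M-V/def2-TZVP//B3LYP-D3(BJ)/def2-SVP in the gas phase. This is where the comparison starts.

Take the kinds of energy in turn. Zero-point energy is the first addition, and it yields a barrier of 15.7 kcal/mol above the separated molecules, in electronic energy with zero-point energy at ωB97M-V/def2-TZVP//B3LYP-D3(BJ)/def2-SVP in the gas phase. Enthalpy comes next and yields a barrier of 15.1 kcal/mol above the separated molecules, in enthalpy at ωB97M-V/def2-TZVP//B3LYP-D3(BJ)/def2-SVP in the gas phase.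

Free energy brings in the standard state, and the low modes then add a further choice. The harmonic treatment gives a barrier of 27.8 kcal/mol above the separated molecules, in free energy (harmonic, 1 atm) at ωB97M-V/def2-TZVP//B3LYP-D3(BJ)/def2-SVP in the gas phase. With the other standard state the step has a barrier of 25.9 kcal/mol above the separated molecules, in free energy (harmonic, 1 M) at ωB97M-V/def2-TZVP//B3LYP-D3(BJ)/def2-SVP in the gas phase.

The treatment of low modes after Grimme gives each vibration an entropy between that of a harmonic oscillator and that of a free rotor, the closer to the rotor the softer the vibration, while zero-point energy and enthalpy stay harmonic. Under this treatment the calculation arrives at a barrier of 28.7 kcal/mol above the separated molecules, in free energy (low modes after Grimme, 1 atm) at ωB97M-V/def2-TZVP//B3LYP-D3(BJ)/def2-SVP in the gas phase. The other standard state brings a barrier of 26.8 kcal/mol above the separated molecules, in free energy (low modes after Grimme, 1 M) at ωB97M-V/def2-TZVP//B3LYP-D3(BJ)/def2-SVP in the gas phase.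

What happens when the geometries stay and the level of theory changes? On the geometries optimised at B3LYP-D3(BJ)/def2-SVP, the saddle point's and those of the minima on both sides, the barrier in electronic energy above the separated molecules in the gas phase comes to 10.4 kcal/mol at B3LYP-D3(BJ)/def2-SVP, 8.6 kcal/mol at B3LYP-D3(BJ)/6-31G(d), 17.3 kcal/mol at M06-2X/6-311+G(d,p), 10.2 kcal/mol at PBE0-D3(BJ)/def2-TZVP and 14.6 kcal/mol at ωB97M-V/def2-TZVP.

Each of these can be set against the level on which the geometries were optimised. In electronic energy in the gas phase, the change from B3LYP-D3(BJ)/def2-SVP to B3LYP-D3(BJ)/6-31G(d)//B3LYP-D3(BJ)/def2-SVP lowers the barrier, counted from the separated molecules, by 1.8 kcal/mol. On the same comparison, in electronic energy in the gas phase, the change from B3LYP-D3(BJ)/def2-SVP to M06-2X/6-311+G(d,p)//B3LYP-D3(BJ)/def2-SVP raises the barrier, counted from the separated molecules, by 6.9 kcal/mol. The third comparison runs the same way: in electronic energy in the gas phase, the change from B3LYP-D3(BJ)/def2-SVP to PBE0-D3(BJ)/def2-TZVP//B3LYP-D3(BJ)/def2-SVP moves the barrier, counted from the separated molecules, by 0.2 kcal/mol: the two values count as about the same.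

The medium is the last question. Two solvents are on hand, each in two continuum models. For the first solvent, the barrier, counted from the separated molecules, falls by 1.3 kcal/mol on the way from the gas phase into a conductor-like polarizable continuum model of toluene, at B3LYP-D3(BJ)/def2-SVP, in electronic energy, and the barrier, counted from the separated molecules, falls by 1.4 kcal/mol on the way from the gas phase into the SMD (solvation model based on density) continuum model of toluene, at B3LYP-D3(BJ)/def2-SVP, in electronic energy. For the second solvent, the barrier, counted from the separated molecules, falls by 2.6 kcal/mol on the way from the gas phase into a conductor-like polarizable continuum model of acetonitrile, at B3LYP-D3(BJ)/def2-SVP, in electronic energy, and the barrier, counted from the separated molecules, falls by 2.7 kcal/mol on the way from the gas phase into the SMD (solvation model based on density) continuum model of acetonitrile, at B3LYP-D3(BJ)/def2-SVP, in electronic energy.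

Where does the step lead? The step ends with a reaction energy that comes to -6.5 kcal/mol between the minima at the two ends of the path, in electronic energy at ωB97M-V/def2-TZVP//B3LYP-D3(BJ)/def2-SVP in the gas phase. The path also has a reaction energy that comes to -8.8 kcal/mol between the minima at the two ends of the path, in electronic energy at B3LYP-D3(BJ)/def2-SVP in the gas phase.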